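What could the forecaster see, and what was hidden? It saw the drawn reactant `[H]/N=C(\O[CH:6]=O)[CH:8]=[O:3]`, the drawn product `[H]/N=C1\O[C:6](=O)[O:3][CH2:8]1`, and the list of bonds that change. No length, no bond order and no energy of the calculation lay before it.

What do the drawings say? In the reactant H6 is bonded to the formyl carbon C6 of the ester group, and C8 is the aldehyde carbon, double-bonded to O3. In the product the former H6 is bonded to C8, and O3 is bonded to both C8 and C6, so a ring of five atoms has closed. C8-H6 forms, C6-O3 forms, and C6-H6 breaks. C8-O3 drops to a single bond. The four reacting atoms C6, H6, C8 and O3 make a ring of four at the saddle point.

How did the forecaster picture the event? The forecaster pictured H6 leaving C6 as a hydride and adding to C8. It reasoned that O3 would become nucleophilic as its carbon received the hydride, and that O3 would then close onto C6. The forecaster thought neither change alone would give a stable intermediate, so it expected one transition state for both.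

What did it expect for the height? The forecaster judged the four-centre arrangement to be awkward, since it thought O3 would have to arrive where H6 departs. It expected only small help from the neighbouring imine and carbonyl groups. The product should be a stable cyclic carbonate in the forecaster's view, so it expected some release of energy. The barrier was expected to be like that of an uncatalysed hydride shift between carbonyl carbons.

What did it expect for the geometry? The hydride should sit roughly between the two carbons, with C8-H6 expected to be somewhat stretched beyond a normal carbon-hydrogen bond. The forecaster thought the oxygen's bond to C6 would be the weaker, less developed contact, and it guessed a correspondingly long distance. With making and breaking both expected to be partly done, the forecaster judged the transition state to be central.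

Bond orders (Wiberg, IAO basis) and IAO charges are ours, at B3LYP-D3(BJ)/def2-SVP on the geometries of the data set of Grambow, Pattanaik and Green, as is any energy named at that level. The saddle point and the energies at ωB97X-D3/def2-TZVP are that set's own: electronic energies with zero-point energy in the gas phase, each side as the set optimised it. The set checked that the motion of the imaginary mode fits the bonds that change, and it reports no path followed down from the saddle point.

What does the saddle point look like? The calculation gives lengths of 1.44 Å for C8-H6 and 1.84 Å for C6-O3 and 1.41 Å for C6-H6 at the transition state. For reference it gives a C6-H6 distance of 1.10 Å in the reactant; the new bonds show a C8-H6 distance of 1.09 Å in the product and a C6-O3 distance of 1.34 Å. The motion at the saddle point has a single imaginary frequency of 1541i cm-1.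

How far has each bond come? On the bond orders: the bond order of C8-H6 at the transition state, 0.39, and that of C6-O3, 0.41, are about the same. The breaking bond shows a C6-H6 bond order of 0.40 at the transition state, and the carbonyl bond shows a C8-O3 bond order of 1.31. On the shares: C8-H6 has made 42% of its change in bond order, and C6-O3 has made 39% of its change in bond order. For the bond that breaks, C6-H6 has made 56% of its change in bond order. Over all three, the three forming and breaking bonds have made 46% of their change in bond order on average.

What charge does the moving hydrogen carry? The calculation gives 0.13 e on H6 in the reactant and 0.03 e on H6 at the transition state.

How high is the saddle point? The calculation gives a barrier of 75.0 kcal/mol above the reactant. For the step as a whole it gives a reaction energy of -22.3 kcal/mol. The way back has a reverse barrier of 97.3 kcal/mol above the product.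

Now the verdicts. On the new bond to hydrogen: the blind forecast of 1.35 Å for C8-H6 at the transition state is 0.09 Å shorter than the calculated value and counts as a hit. On the new bond to oxygen: the forecast of 1.95 Å for C6-O3 is 0.11 Å longer than the calculated value and counts as a hit. On the look of the saddle point: the blind forecast that the transition state would be central holds: the transition state is central. On the height: the blind forecast of 42.0 kcal/mol for the barrier lies 33.0 kcal/mol under the calculated value.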